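The bonds to account for in `N#C[C@@H]1[O:7][CH2:6]1>>[H][H].N#C[C@@H]1[O+:7]=[C-:6]1` are H6a-H6b, C6-H6a, C6-H6b and C6-O7. A class means here the same pattern of bonds that form, break or change their order, between the same elements; its members are steps of two public data sets, computed anew.

The reactant, `N#C[C@H]1[CH2:6][O:7]1`, is an epoxide: a three-membered ring of two carbons and one oxygen, with a cyano group on one of the ring carbons. That ring carbon also carries one hydrogen. It has no label, and none of its bonds is among the four named above. The cyano group is drawn the same on both sides of the reaction. The other ring carbon is C6, a methylene end of the ring, and it holds H6a and H6b. O7 is the ring oxygen, bonded to C6 and to the carbon with the cyano group.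

Both hydrogens of the step sit on the one carbon, C6. C6-H6a breaks and C6-H6b breaks, and H6a-H6b forms in the same step, which gives the free hydrogen molecule, `[H][H]`. At the saddle point, three of the four named atoms, H6a, H6b and C6, form a ring, and C6-O7 lies outside it. C6-O7 rises to a double bond.

The other product, `N#C[C@H]1[C-:6]=[O+:7]1`, keeps the three-membered ring of the reactant. C6 now bears no hydrogen and a formal negative charge, and O7 bears a formal positive charge. These two formal charges cancel, and this product is drawn neutral overall, as the reactant is.

The geometries come from B3LYP-D3(BJ)/def2-SVP; the barriers, electronic energies in the gas phase, count from the minimum at the reactant end of the path. Between M06-2X/def2-TZVP and ωB97M-V/def2-TZVP this step's barrier moves by -2.9 kcal/mol: from 99.3 kcal/mol to 96.4 kcal/mol. Over 75 steps of the class, computed alike, that change has a median of -2.8 kcal/mol; its middle eight tenths run from -3.0 kcal/mol to -2.5 kcal/mol: this step lies inside that span. In eight of ten or more of these steps the class's median, added to the barrier at M06-2X/def2-TZVP, gave the barrier at ωB97M-V/def2-TZVP to within 0.3 kcal/mol: on a next step of the class computed alike allow for that much. On this step itself 99.3 kcal/mol with the median added gives 96.5 kcal/mol, 0.1 kcal/mol from the 96.4 kcal/mol at ωB97M-V/def2-TZVP: within that allowance; taken as it is, the barrier at M06-2X/def2-TZVP misses that at ωB97M-V/def2-TZVP by 2.9 kcal/mol; this step is itself among the 75 steps counted.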